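Student: How high is the barrier for moving the methyl group of `Cn1cncn1` from nitrogen to the neighbouring ring carbon, and how close does a guess from the structures alone come?

Let us begin with what the forecaster could see. It had the two drawn structures, the list of bonds that change, the level of theory and the medium. It had no energy, no length and no bond order from the calculation.

The drawn structures say this. In `[n:1]1[cH:3][n:8][n:7]([CH3:4])[cH:9]1` the methyl carbon C4 sits on the ring nitrogen N7, which is joined to the ring carbon C9. In `[N:1]1=[CH:3][N:8]=[N:7][C@@H:9]1[CH3:4]` the methyl group stands on C9, which also carries a hydrogen and now has four single bonds. C4-N7 breaks and C4-C9 forms. The three reacting atoms C4, N7 and C9 make a ring of three atoms at the transition state.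

Now the forecast. The forecaster reasoned that the product would lie high above the reactant, since the ring gives up its special stabilisation when C9 becomes tetrahedral. From this the forecaster inferred that the transition state should sit toward the product side. It pictured the methyl carbon bridging the two ring atoms and holding a partial bond to each. The forecaster argued that such a bridged transfer should be costly in a neutral molecule. In the forecaster's view nothing in the ring could support the methyl group in the bridging position. It therefore expected a very high barrier, above the energy difference between the two ends. For the geometry, both partial bonds were expected to be long. The forecaster reasoned that a product-like saddle point should have the forming bond somewhat shorter than the breaking one.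

Then the calculation. On the course of the reaction, the path runs in one stage. The methyl carbon starts with C4-N7 at 1.45 Å at the reactant end of the path, and it ends with C4-C9 at 1.53 Å at the product end of the path. Between these two ends the calculation gives a bridged saddle point with lengths of 1.94 Å for C4-C9 and 1.92 Å for C4-N7 at the transition state.

To ask how far each bond has changed we need a convention: the bond orders are of Wiberg's kind, in the IAO basis and the charges are IAO charges, at B3LYP-D3(BJ)/def2-SVP. The calculation gives C4-C9 with a bond order of 0.44 at the transition state and C4-N7 with a bond order of 0.44. Expressed as progress, C4-C9 has covered 45% of the way to its product bond order, and C4-N7 has covered 56% of the way to its product bond order. For the pair, on average the two forming and breaking bonds stand at 50% of their change in bond order. The charges can be followed too: the calculation gives a charge of 0.03 e on N7 at the reactant end of the path and a charge of -0.13 e on N7 at the transition state. The methyl carbon itself carries a charge of -0.28 e on C4.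

Now your question about the height. A word on the convention: barriers are counted from the minimum at the reactant end of the path; unless something else is named they are given in electronic energy, in the gas phase, at ωB97M-V/def2-TZVP//B3LYP-D3(BJ)/def2-SVP. The calculation gives a barrier of 64.8 kcal/mol in electronic energy above the minimum at the reactant end of the path at ωB97M-V/def2-TZVP//B3LYP-D3(BJ)/def2-SVP in the gas phase. For the whole step it gives a reaction energy of 24.8 kcal/mol in electronic energy between the minima at the two ends of the path at ωB97M-V/def2-TZVP//B3LYP-D3(BJ)/def2-SVP in the gas phase.

That leaves the guesses, one at a time. On the height: the blind forecast of 72.0 kcal/mol for the barrier in electronic energy above the minimum at the reactant end of the path at ωB97M-V/def2-TZVP//B3LYP-D3(BJ)/def2-SVP in the gas phase came out 7.2 kcal/mol too high. On the bond that forms: the blind forecast of 1.95 Å for C4-C9 at the transition state came out 0.01 Å too long, which counts as a hit. On the bond that breaks: the forecast of 2.02 Å for C4-N7 came out 0.10 Å too long, which counts as a hit. On the place of the saddle point along the path: the blind forecast that the transition state would be late does not hold: the saddle point is central.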